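The bonds that have to be made and broken are named by the atom labels of the reaction as drawn, `CO[CH:5](C)[NH:9][CH:3](C)[CH3:7]>>CO[C-:5](C)/[NH+:9]=[CH:3]/C.[CH4:7]`. Its class: steps of two public data sets, computed anew, in which bonds between the same elements form, break and change their order in the same pattern. One bond has to be made, C7-H5, and two have to be broken, C5-H5 and C3-C7. The reactant, `CO[CH:5](C)[NH:9][CH:3](C)[CH3:7]`, is a neutral secondary amine: N9 carries one hydrogen and two carbon substituents, joined to it through C5 and C3. C5 bears a methoxy group, a methyl group and H5. C3 bears one hydrogen and two methyl groups, and C7 is the carbon of one of these methyl groups. The hydrogen that is transferred therefore starts on a carbon bonded to both oxygen and nitrogen, and it ends on a methyl carbon attached to the other nitrogen substituent. At the saddle point the reacting atoms form a ring of five atoms: C5, H5, C7, C3 and N9. The step starts from one molecule and ends in two. C7 departs with its three original hydrogens and H5 as methane, `C`. The other product is `C/[CH:3]=[NH+:9]/[C-:5](C)OC`, in which C3-N9 rises to a double bond. N9 there keeps its hydrogen and bears a positive formal charge, while C5 has no hydrogen and bears a negative formal charge, so the product is neutral overall. C5-N9 is drawn as a single line on both sides of the reaction.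
The geometries come from B3LYP-D3(BJ)/def2-SVP; the barriers, electronic energies in the gas phase, count from the minimum at the reactant end of the path. From M06-2X/def2-TZVP to ωB97M-V/def2-TZVP this step's barrier goes from 86.9 kcal/mol to 87.3 kcal/mol: by +0.4 kcal/mol. Over 48 steps of the class, computed alike, that change has a median of +0.3 kcal/mol; its middle eight tenths run from -0.4 kcal/mol to +1.1 kcal/mol: this step lies inside that span. The class's median move, +0.3 kcal/mol, is small: what counts on a next step of this class computed alike is the allowance: the barrier at M06-2X/def2-TZVP with the median added came within 0.8 kcal/mol of the barrier at ωB97M-V/def2-TZVP in eight of ten or more of these steps. For this step the sum is 87.2 kcal/mol and the barrier at ωB97M-V/def2-TZVP 87.3 kcal/mol: 0.1 kcal/mol apart, within the allowance; with nothing added the two barriers lie 0.4 kcal/mol apart; this step is itself among the 48 steps counted.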